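`[N-:8]=[N+:5]=[O:4].COB(OC)[CH:6]=[CH2:3]>>COB(OC)[C@@H:6]1[N:8]=[N:5][O:4][CH2:3]1`

`[N-:8]=[N+:5]=[O:4].CC(C)(C)[CH:6]=[CH2:3]>>CC(C)(C)[C@H:6]1[N:8]=[N:5][O:4][CH2:3]1`

One class holds both reactions shown: taken from left to right as drawn, either one is a 1,3-dipolar cycloaddition of nitrous oxide to an alkene.

The single change between the two structures is the group on C6: the dimethoxyboryl member carries a boron with two methoxy groups there, the tert-butyl member a carbon with three methyl groups. On the left-hand side of each reaction stand two separate molecules: nitrous oxide, with the chain N8, N5, O4, and an alkene whose C3-C6 double bond ends in a methylene at C3. On the right-hand side stands one molecule, a five-membered ring that runs C3, O4, N5, N8, C6 and back to C3. The right-hand side has two bonds that the left-hand side lacks: O4-C3 is a new bond, and N8-C6 is a new bond. Of the old double bonds, C3-C6 drops to a single bond and O4-N5 drops to a single bond. The formal charges on N8 and N5 are gone as well. In both members the changed group sits directly on C6, an atom whose bonds change. On the left-hand side it is attached to an alkene carbon; on the right-hand side, to the ring carbon that bears the new bond to N8. Its neighbour C3, the ring carbon bonded to O4, bears hydrogen atoms.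

Both reaction energies are defined alike: the difference between the separate, relaxed molecules of the two sides, with the left-hand side subtracted; a difference of 1.0 kcal/mol or less is too close to call; above that, the lower reaction energy is the more negative or less positive one; the reaction energies compared are electronic ones, from the single level B3LYP-D3(BJ)/def2-SVP; structures are not part of the comparison: reactants and products are the gas-phase ones in both media.

The dimethoxyboryl member's reaction energy in the gas phase amounts to -7.4 kcal/mol, the tert-butyl member's to -9.3 kcal/mol; the two differ by 1.9 kcal/mol, with the tert-butyl member the lower.

In a conductor-like polarizable continuum model of acetonitrile the reaction energy of the dimethoxyboryl member is -9.0 kcal/mol and that of the tert-butyl member -12.0 kcal/mol; the two differ by 3.0 kcal/mol, with the tert-butyl member the lower.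

On paper, the tert-butyl member's reaction forwards and the dimethoxyboryl member's backwards add up to an exchange, whose energy is the tert-butyl member's reaction energy less the dimethoxyboryl member's.

On going from the gas phase to the conductor-like model of acetonitrile the reaction energy of the dimethoxyboryl member shifts by -1.6 kcal/mol, the one of the tert-butyl member by -2.7 kcal/mol; that takes the difference from -1.9 kcal/mol to -3.0 kcal/mol: a change of 1.1 kcal/mol.

For this class the count runs over 242 pairs, which draw on 211 reactions: this change of medium shifts a reaction energy by 1.8 kcal/mol and the difference within a pair by 0.6 kcal/mol, median sizes; in eight pairs out of ten the difference changes by at most 1.3 kcal/mol; for the 177 pairs that can be ranked in the gas phase, the ranking in the conductor-like model of acetonitrile is the same in 161, reversed in 1 and too close to call in 15; this pair is one of the pairs counted for the class.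

Looking ahead to the next pair of this class, carry the difference in the gas phase over unchanged; eight times out of ten the difference in the conductor-like model of acetonitrile lies within 1.3 kcal/mol of that; in 161 of the 177 ranked pairs the lower member stays the same; one reaction energy alone shifts by 1.8 kcal/mol in the median, at least double the 0.6 kcal/mol of a difference; the 1.3 kcal/mol reflects how the differences scatter, not how accurate the continuum model is.

This pair's own difference changes by 1.1 kcal/mol between the two settings, within the rule's 1.3 kcal/mol; and the tert-butyl member keeps the lower reaction energy from the gas phase to the conductor-like model of acetonitrile.

How often such an estimate holds was counted on some computed cases of the class; for further cases it may hold less often.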